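Start with the groups at the reacting atoms, as drawn: `CC/[N:6]=[C:3](\C)[O:5][C:8](C)=O>>CC[N:6]([C:3](C)=[O:5])[C:8](C)=O`. As drawn, from left to right, this step is a Mumm rearrangement.

The reactant `CC/[N:6]=[C:3](\C)[O:5][C:8](C)=O` is an open-chain isoimide, and four of its atoms carry labels. N6 bears an ethyl group and has a double bond to C3; it carries no hydrogen. C3 bears a methyl group and has a single bond to O5. O5 is the bridging atom, with one single bond to C3 and one to C8. C8 is the carbon of an acetyl group: it bears a methyl group and an unlabelled carbonyl oxygen, and that carbonyl oxygen stays on C8 on both sides of the arrow. As drawn, C8 has the one carbonyl group in the reactant, and C3 has none. Neither molecule has a ring, and reactant and product are isomers. The ethyl group and both methyl groups stay on the atoms that bear them.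

The acetyl carbon changes partners: the N6-C8 bond forms and the O5-C8 bond breaks. In the same step, C3-O5 rises to a double bond and C3-N6 drops to a single bond. All four changes lie among N6, C3, O5 and C8. The product `CC[N:6]([C:3](C)=[O:5])[C:8](C)=O` is an imide: N6 now bears the ethyl group and two acetyl groups, one through C3 and one through C8, and O5 is the carbonyl oxygen of C3.

Barriers from the reactant at its lowest located minimum, in electronic energy, in the gas phase, on geometries optimised at B3LYP-D3(BJ)/def2-SVP. This step's barrier is 18.1 kcal/mol at B3LYP-D3(BJ)/def2-SVP and 20.0 kcal/mol at ωB97M-V/def2-TZVP: it moves by +1.9 kcal/mol. For that change the class's median is +1.9 kcal/mol over 39 steps computed alike; eight of ten lie between +0.8 kcal/mol and +2.7 kcal/mol; this step lies inside that span. What to allow for on a next step of this class computed alike: 1.1 kcal/mol around the barrier at B3LYP-D3(BJ)/def2-SVP with the class's median added, as in eight of ten or more of these steps. Tried on this step: 20.0 kcal/mol expected, 20.0 kcal/mol found at ωB97M-V/def2-TZVP: off by 0.0 kcal/mol, inside the allowance.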